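I start at the reactant end. The reaction as drawn is `CCOC(=O)[C:4](/[CH:1]=[N:2]/C)=[N+:3]=[N-:9]>>CCOC(=O)[c:4]1[cH:1][n:2](C)[n:9][n:3]1`. The step drawn here, read from left to right, is a ring closure of an alpha-diazoimine to a 1,2,3-triazole.

I read the left side atom by atom. C4 carries the ester group and the diazo unit. In that unit N3 is bonded to C4, and N9 stands at the outer end. C4 also carries C1, and C1 has one hydrogen. C1 is doubly bonded to N2, and N2 bears a methyl group. Along the chain, N2 is joined to C1, C1 to C4, C4 to N3 and N3 to N9. The left side has no ring. That settles the reactant.

Now the right side. The product has a ring of five atoms. I walk round it: C4, C1, N2, N9, N3, and back to C4. The ester group stays on C4. The methyl group stays on N2. C1 keeps its hydrogen.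

What has to happen? N2 and N9 are the two ends of the chain, unbonded on the left and bonded on the right. N2-N9 forms. Nothing breaks as drawn. The ring also holds C1-C4, N2-C1, C4-N3 and N3-N9, which are already present on the left. All four are drawn differently on the two sides, being aromatic on the right.

That gives me my questions. Where on the path does the transition state lie? How high does it stand? In how many stages do the bonds change?

I fix my terms now. Energies are given in electronic energy at B3LYP-D3(BJ)/def2-SVP in the gas phase, unless something else is named, and a barrier is counted from the minimum at the reactant end of the path. Bond orders are Wiberg bond orders in the IAO basis and charges are IAO charges.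

I keep my eye on one bond, the new one, N2-N9. Here it is on the climb. At 2% of the stretch of the path in which the bonds change the electronic energy at B3LYP-D3(BJ)/def2-SVP in the gas phase is 5.4 kcal/mol above the minimum at the reactant end of the path, with N2-N9 at 2.65 Å (bond order 0.11).

Next I go to the top of the climb. Where does it lie? The transition state comes at 35% of the stretch of the path in which the bonds change. Judged by how far the bond changes have come, the transition state is early.

How high is that top? The climb comes out as a barrier of 7.5 kcal/mol in electronic energy above the minimum at the reactant end of the path at B3LYP-D3(BJ)/def2-SVP in the gas phase. Beside it stands a barrier of 9.7 kcal/mol in electronic energy above the minimum at the reactant end of the path at ωB97M-V/def2-TZVP//B3LYP-D3(BJ)/def2-SVP in the gas phase.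

Now the stages. Along the path the bonds change in one stage.

Where does the new bond stand in its own change? N2-N9 is half changed at 64% of the stretch of the path in which the bonds change.

I go on down the path and look once again at the atoms of the new bond. At 97% of the stretch of the path in which the bonds change the electronic energy at B3LYP-D3(BJ)/def2-SVP in the gas phase is 11.2 kcal/mol below the minimum at the reactant end of the path, with N2-N9 at 1.45 Å (bond order 1.12). At 97% of that stretch the path is not yet at its end: the energy there lies 6.1 kcal/mol above the minimum at the product end of the path. The step has a reaction energy of -17.3 kcal/mol in electronic energy between the minima at the two ends of the path at B3LYP-D3(BJ)/def2-SVP in the gas phase.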